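Start with what you can read off the drawing, the groups on and next to the reacting atoms: `[CH:2]#[N+:7][NH-:9].CCO[C:4]#[CH:1]>>CCO[c:4]1[cH:2][n:7][nH:9][cH:1]1`. The step drawn here, read from left to right, is a 1,3-dipolar cycloaddition of a nitrile imine to an alkyne. What is each molecule? The nitrile imine is a chain of three atoms, C2, N7 and N9, with a triple bond between C2 and N7, a positive formal charge on N7 and a negative one on N9. C2 and N9 each carry one hydrogen. The alkyne holds an ethoxy group on C4, bound through its oxygen, and one hydrogen on its other end, C1. Which bonds form? C2-C4 and N9-C1 are the two new bonds, so a five-membered ring closes. And the triple bonds C2-N7 and C4-C1? In the product both stand as ring bonds, and the formal charges are gone. Barriers are heights above the separated molecules; a solvent model enters by single points alone, on the geometries optimised in the gas phase; barriers are told in electronic energy, at B3LYP-D3(BJ)/def2-SVP. From the gas phase to a conductor-like polarizable continuum model of toluene this step's barrier goes from 7.3 kcal/mol to 8.6 kcal/mol: the change of medium shifts the barrier by +1.3 kcal/mol. Across the 341 steps counted in this class, the shift of the barrier has +1.2 kcal/mol as its median and +0.8 kcal/mol to +1.7 kcal/mol as the span of eight in ten; this step, itself counted, lies within that span. Where a further step of this class comes in, the estimate of the barrier in the conductor-like model of toluene is the value in the gas phase plus 1.2 kcal/mol, plus or minus 0.5 kcal/mol, the span's greatest distance from the median; what the margin covers is the shift's spread among the counted steps, not a model's error. This step's barrier by the rule is 7.3 kcal/mol plus 1.2 kcal/mol, which is 8.5 kcal/mol, beside 8.6 kcal/mol computed in the conductor-like model of toluene, a distance of 0.1 kcal/mol, inside the margin; had nothing been added, 1.3 kcal/mol would lie between the two.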